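How high is the barrier of the step `CC(=O)/[CH:4]=[CH:1]/[CH:5]=[CH2:9].Clc1ccccc1[CH:8]=[O:3]>>CC(=O)[C@@H:4]1[CH:1]=[CH:5][CH2:9][O:3][C@@H:8]1c1ccccc1Cl` at each level of theory applied to one set of optimised geometries?

The ring of atoms in which the bonds change holds six atoms at the saddle point: C4, C1, C5, C9, O3 and C8. On the left of the drawing, one double bond joins C4 and C1 and another joins C5 and C9, with a single bond between C1 and C5. C4 carries the acetyl group. C8 is the aldehyde carbon on the chlorinated benzene ring, and it is double-bonded to O3. Two bonds form, C4-C8 and C9-O3. C8-O3 drops to a single bond. C4-C1 drops to a single bond, C5-C9 drops to a single bond, and C1-C5 rises to a double bond. The product is a six-membered ring with the acetyl group on C4 and the chlorinated benzene ring on C8. The step drawn here, read from left to right, is a hetero-Diels-Alder reaction of a diene with a heterodienophile. The saddle point is endo.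

The saddle point and the minima on both sides were optimised at B3LYP-D3(BJ)/def2-SVP, and every other level here is a single point on those geometries. How high is the barrier at the geometry's own level, and how far from that value do the single points stand? The setting, unless another is named: electronic energy, B3LYP-D3(BJ)/def2-SVP, the gas phase, with a barrier measured from the separated molecules. The climb from `C=C/C=C/C(C)=O` and `O=Cc1ccccc1Cl` to the saddle point comes out as a 16.3 kcal/mol barrier above the separated molecules, in electronic energy at B3LYP-D3(BJ)/def2-SVP in the gas phase. Between these two reactants and `CC(=O)[C@@H]1C=CCO[C@@H]1c1ccccc1Cl`, the calculation finds a reaction energy that comes to -19.8 kcal/mol between the separate, relaxed molecules of the two sides, in electronic energy at B3LYP-D3(BJ)/def2-SVP in the gas phase.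

What does an exchange of the basis set bring? Take B3LYP-D3(BJ)/6-31G(d) next. This single point yields a 16.9 kcal/mol barrier above the separated molecules, in electronic energy at B3LYP-D3(BJ)/6-31G(d)//B3LYP-D3(BJ)/def2-SVP in the gas phase. For the two sides of the step, it yields a reaction energy that comes to -18.5 kcal/mol between the separate, relaxed molecules of the two sides, in electronic energy at B3LYP-D3(BJ)/6-31G(d)//B3LYP-D3(BJ)/def2-SVP in the gas phase. Against the geometry's own level, in electronic energy in the gas phase, the change from B3LYP-D3(BJ)/def2-SVP to B3LYP-D3(BJ)/6-31G(d)//B3LYP-D3(BJ)/def2-SVP moves the barrier, counted from the separated molecules, by 0.6 kcal/mol: the two values count as about the same.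

One more single point remains. What does it give? This single point yields a 30.1 kcal/mol barrier above the separated molecules, in electronic energy at B3LYP/6-31G(d)//B3LYP-D3(BJ)/def2-SVP in the gas phase. For the two sides of the step, it yields a reaction energy that comes to -7.0 kcal/mol between the separate, relaxed molecules of the two sides, in electronic energy at B3LYP/6-31G(d)//B3LYP-D3(BJ)/def2-SVP in the gas phase. Against the geometry's own level, in electronic energy in the gas phase, the change from B3LYP-D3(BJ)/def2-SVP to B3LYP/6-31G(d)//B3LYP-D3(BJ)/def2-SVP raises the barrier, counted from the separated molecules, by 13.8 kcal/mol.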